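What sits on the reacting atoms can be read off the drawing: `O=C([CH:1]=[CH2:6])Nc1c(nccc1)C(=O)Nc1sccn1.[CH:3]1=[CH:7]C[CH:5]=[CH:9]1.S=C(Nc1cc(cc(c1)C(F)(F)F)C(F)(F)F)NC1CCCCC1>>c1nc(NC(=O)c2c(cccn2)NC([C@@H:1]2[CH2:6][C@@H:5]3C[C@H:7]2[CH:3]=[CH:9]3)=O)sc1.c1(C(F)(F)F)cc(NC(=S)NC2CCCCC2)cc(C(F)(F)F)c1`. C1 bears the amide carbonyl group, and the nitrogen of that amide carries a pyridine ring. C6 is a bare methylene end. C5 and C7 are the ring carbons of the cyclopentadiene that flank its ring methylene. The aryl cyclohexyl thiourea carries no labelled atom and appears unchanged on the right. As drawn, the step is a Diels-Alder reaction of an unsaturated carbonyl compound with a thiourea beside it.

Which bonds must change? C6-C5 and C1-C7 form as new bonds. C6-C1, C5-C9 and C3-C7 each drop to a single bond, and C9-C3 turns into a double bond.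

What can be argued from the drawing? The forecaster had the drawings, the bonds that change, the method and the questions, and no number. It reasoned that the amide would be only a moderate acceptor. It thought the electron-poor pyridine ring would weaken the nitrogen's donation into the carbonyl. The forecaster thought the thiourea would bind the carbonyl oxygen and would lower the alkene's acceptor orbital further. It expected C6 to be the electrophilic position of the alkene. It expected C6-C5 to be shorter than C1-C7 at the transition state, since the beta carbon C6 should have the larger coefficient in the acceptor orbital. The forecaster reasoned that attack at C6 would leave the developing negative charge delocalised into the carbonyl. It reasoned that the alpha carbon C1 would form its bond less readily. The forecaster judged that cyclopentadiene would be a reactive diene locked s-cis. It expected the thiourea's binding to take some height off the barrier. Energies and coordinates are those of OrbMol v2, which is a neural network potential. The potential approximates ωB97M-V/def2-TZVPD. Energies and geometries both carry a correction from a small network taught on like steps at the potential's target DFT level.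

What does the transition state itself look like? C6-C5 in the transition state, 2.10 Å, is shorter than C1-C7, 2.34 Å. The blind guess of 2.10 Å for C6-C5 in the transition structure came out right to the printed digit. As for the other new bond, the forecast of 2.45 Å for C1-C7 was 0.11 Å too long.

How far have the bonds changed in that structure? The Wiberg bond orders stem from GFN2-xTB. The new bonds show a C6-C5 bond order of 0.40 at the transition state and a C1-C7 bond order of 0.24. The drawn double bonds show a C6-C1 bond order of 1.48, a C5-C9 bond order of 1.42 and a C3-C7 bond order of 1.50. What of the single bond drawn between C9 and C3? The saddle point has a C9-C3 bond order of 1.40.

What does reaching this structure cost? Values are gas-phase electronic energy, measured from the path's first minimum; in that minimum the molecules lie together as a single complex. The computation returns a barrier that comes to 19.4 kcal/mol. The blind forecast of 15.0 kcal/mol for the barrier came out 4.4 kcal/mol too low. The barrier counts from one conformer and arrangement of the partners, and a lower one may exist.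

Where does the step end? The product has C6-C5 of length 1.56 Å at the path's end and a C1-C7 distance of 1.58 Å at the product end of the path. The energy balance of the step is an energy change of -23.2 kcal/mol from the first minimum to the last, the products lying together as one complex. A hydrogen bond that is not drawn joins a hydrogen on nitrogen of the aryl cyclohexyl thiourea to a carbonyl oxygen (two bonds from C1) at all three points. Not drawn is a hydrogen bond at all three points, from another hydrogen on nitrogen of the aryl cyclohexyl thiourea to a carbonyl oxygen (two bonds from C1). The carbonyl group on the alkene lies away from the diene (exo), and the other approach is not told here.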